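`c1csc([C:3]#[N+:7][O-:8])c1.FC(F)(F)Oc1ccc([C:5]#[N:6])cc1`

Question: by what path do the nitrile oxide and the cyano compound drawn below give the product ring, and how high is the barrier on the way?

The bonds change in a ring of five atoms: C3, N7 and O8 come from one reactant, C5 and N6 from the other, as the labelled reaction makes plain: `c1csc([C:3]#[N+:7][O-:8])c1.FC(F)(F)Oc1ccc([C:5]#[N:6])cc1>>FC(F)(F)Oc1ccc(-[c:5]2[o:8][n:7][c:3](-c3cccs3)[n:6]2)cc1`. The step drawn here, read from left to right, is a 1,3-dipolar cycloaddition of a nitrile oxide to a cyano group.

In the nitrile oxide, `c1csc([C:3]#[N+:7][O-:8])c1`, C3 carries the sulfur-containing ring, N7 bears the formal positive charge and O8 the formal negative charge, and C3-N7 is drawn as a triple bond. In the other reactant, `FC(F)(F)Oc1ccc([C:5]#[N:6])cc1`, N6-C5 is drawn as a triple bond, and C5 stands on a benzene ring that also bears the trifluoromethoxy group. Two bonds form. C3-N6 joins the carbon of the nitrile oxide to the nitrogen of the cyano group, and O8-C5 joins the oxygen of the nitrile oxide to the carbon of the cyano group. In the product, `FC(F)(F)Oc1ccc(-[c:5]2[o:8][n:7][c:3](-c3cccs3)[n:6]2)cc1`, the five ring atoms run C3, N7, O8, C5, N6 and back to C3; the sulfur-containing ring stays on C3 and the benzene ring stays on C5. The formal charges on N7 and O8 are gone in the drawing of the product.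

The path has to tell what the structures leave open. Two quantities describe it: the lengths of C3-N6 and O8-C5, and their bond orders. By bond order is meant the Wiberg bond order in the IAO basis, by charge the IAO charge. Here the level is B3LYP-D3(BJ)/def2-SVP in the gas phase, energies are told in electronic energy and a barrier is measured from the complex of the two partners, save where something else is named.

The atoms to look at are C3, N6, O8 and C5: at 1% of the stretch of the path in which the bonds change, the electronic energy at B3LYP-D3(BJ)/def2-SVP in the gas phase is 13.1 kcal/mol above the complex of the two partners, with C3-N6 at 2.37 Å (bond order 0.07), O8-C5 at 2.56 Å (0.06).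

Where on the path does the transition state lie? The transition state comes at 31% of the stretch of the path in which the bonds change. How high does it stand? The calculation gives a barrier that comes to 19.3 kcal/mol in electronic energy above the complex of the two partners at B3LYP-D3(BJ)/def2-SVP in the gas phase. Beside it stands a barrier that comes to 20.3 kcal/mol in electronic energy above the complex of the two partners at ωB97M-V/def2-TZVP//B3LYP-D3(BJ)/def2-SVP in the gas phase. How far have the two forming bonds changed at that point? At the transition state the two forming bonds stand, on average, at 23% of their change in bond order; under 40% counts as early and over 60% as late, so it is early; the per cent of the stretch measures something else, the place on the way.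

Do C3-N6 and O8-C5 change together or one after the other? Along the path C3-N6 changes before O8-C5. C3-N6 has made half of its change by 47% of the stretch of the path in which the bonds change, and O8-C5 has made half of its change by 64% of that stretch. The path has a single stage.

Then the same two bonds, C3-N6 and O8-C5, are the ones to look at: at 74% of the stretch of the path in which the bonds change, the electronic energy at B3LYP-D3(BJ)/def2-SVP in the gas phase is 9.0 kcal/mol below the complex of the two partners, with C3-N6 at 1.49 Å (bond order 1.03), O8-C5 at 1.82 Å (0.69).

The point at 74% of that stretch is not the path's end: its energy stands 38.9 kcal/mol above the minimum at the product end of the path. The step as a whole has a reaction energy of -47.9 kcal/mol in electronic energy between the minima at the two ends of the path at B3LYP-D3(BJ)/def2-SVP in the gas phase.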